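Cyano groups sit on both alkene carbons, and a furan ring sits on the diene of the other partner, in the reaction as drawn: `c1coc([C:9]2=[CH:8][CH2:6][CH2:5][CH:7]=[CH:11]2)c1.N#C/[CH:10]=[CH:12]\C#N>>c1coc(-[c:9]2[cH:11][cH:7][cH:5][cH:6][cH:8]2)c1.N#C[CH2:10][CH2:12]C#N`. The step drawn here, read from left to right, is a transfer of two hydrogens from a dihydroarene to an alkene, drawn as one step.

The dihydroarene has a six-membered carbon ring made up of C9, C8, C6, C5, C7 and C11. Its two double bonds, C9-C8 and C7-C11, are linked through the single bond between C9 and C11, and the two adjacent methylene carbons C6 and C5 complete the ring. C9 carries the furan ring, attached through the furan carbon next to the ring oxygen, while C8, C11 and C7 each carry one hydrogen. C6 bears H6 and a second hydrogen; C5 bears H5 and a second hydrogen. C6 is attached to C8 and C5 to C7, so C6 stands two bonds from C9 and C5 stands three. The alkene consists of C10 and C12, each bearing one hydrogen and one cyano group, with the two cyano groups cis across the double bond as drawn.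

H6-C6 breaks and H6-C10 forms. C5-H5 breaks and H5-C12 forms. C10-C12 drops to a single bond. In the six-membered ring, C6-C5, C6-C8 and C5-C7 gain double-bond character, whereas C7-C11 and C9-C8, double bonds as drawn in the reactant, become bonds of a benzene ring. That benzene ring carries the furan ring at C9 and keeps one hydrogen on each of C6 and C5. The other product is an open chain in which C10 and C12 are methylene carbons, each still bearing its cyano group.

B3LYP-D3(BJ)/def2-SVP, gas phase, for energies, geometries and harmonic frequencies alike; in this class two molecules meet at the saddle point, and both barriers count from the separated molecules. Added here is the change in zero-point energy, the energy that a molecule's vibrations keep even at absolute zero. The barrier goes from 17.7 kcal/mol in electronic energy to 14.6 kcal/mol with zero-point energy: by -3.1 kcal/mol. Over 33 counted reactions of the class: a median of -3.2 kcal/mol, -3.5 kcal/mol to -2.4 kcal/mol for four in five. Among these reactions a correction of -3.2 kcal/mol brought the electronic barrier to the one with zero-point energy, within a margin of 0.8 kcal/mol, in at least four cases in five. Here: 17.7 kcal/mol less 3.2 kcal/mol leaves 14.5 kcal/mol, against 14.6 kcal/mol computed: 0.1 kcal/mol apart, inside the margin. With the geometries unchanged, a better level, ωB97M-V/def2-TZVP, gives this step an electronic barrier of 30.1 kcal/mol.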